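The reactant side holds two small molecules, and the whole change is `C[C:1](N)=[CH2:6].N[NH:3][OH:2]>>C[C:1](N)([CH3:6])[N@@H+:3](N)[O-:2]`. One is an alkene whose inner carbon carries a methyl and an amino group and whose outer end is a methylene. The other is a hydrazine with a hydroxyl group on one nitrogen. C1-N3 forms, C6-H2 forms and O2-H2 breaks. In the calculation, at the reactant end of the path the two partners lie side by side in one complex.

Reactant end of the path, transition state, product end: in that order, the Wiberg orders (IAO basis, at B3LYP-D3(BJ)/def2-SVP) of the bonds that change: C1-N3 0.00, 0.25, 0.78; C6-H2 0.04, 0.53, 0.95; O2-H2 0.81, 0.37, 0.01; C1-C6 1.74, 1.27, 1.00.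

O2-H2 is the hydroxyl bond of the hydrazine partner, and C1-N3 joins the substituted alkene carbon to the nitrogen that carries the hydroxyl group; of the bonds that form or break, O2-H2, which breaks, has come furthest at the transition state, 55% of its change in bond order, and C1-N3, which forms, least, 32%.

Atom by atom, the IAO charge, at B3LYP-D3(BJ)/def2-SVP, in e at the reactant end of the path, the transition state, the product end: N3 -0.16, -0.02, 0.22; C1 0.16, 0.22, 0.23; C6 -0.43, -0.47, -0.40; H2 0.34, 0.23, 0.15; O2 -0.50, -0.53, -0.66.

H2 is the hydroxyl hydrogen, drawn on oxygen on the left and inside a new methyl group on the right, and among the named atoms H2 has become more negative by 0.11 e on the way to the transition state, more than any other. N3 has the amino nitrogen on one side and O2 on the other, and in the product it is drawn with a formal positive charge next to the oxide oxygen; the largest shift toward positive charge among the named atoms on the way to the transition state is N3's: 0.14 e. Taken together, the named atoms bear less charge, whatever its sign, at the transition state than at either end of the path. The Wiberg orders of an atom's own changing bonds, summed at the reactant end of the path, then at the transition state, then at the product end: H2 (C6-H2 and O2-H2): 0.85, 0.90, 0.96, with a value at the transition state that is neither its lowest nor its highest by as much as 0.10.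

For this transfer of H2 with closure of the carbon-nitrogen bond in the same step, the computed path has a barrier of 19.1 kcal/mol in electronic energy above the separated molecules at ωB97M-V/def2-TZVP//B3LYP-D3(BJ)/def2-SVP in the gas phase.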